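Here is today's case on the board: `C=C[CH:7]([NH2:2])[CH3:8].O=[C:4]=[NH:5]>>[H]/[N:2]=[CH:7]\C=C.O=[C:4]([NH2:5])[CH3:8]`.

The forecaster thought of one concerted group transfer through a cyclic arrangement. Before you follow that thought, name the players: partner A is `C=C[CH:7]([CH3:8])[NH2:2]`, which bears N2, C7, C8 and H2, and partner B is `[NH:5]=[C:4]=O`, which bears C4 and N5. Now read the drawing yourself. C8-C4 and N5-H2 form, while C8-C7 and H2-N2 break. C7-N2 rises to a double bond, and C4-N5 drops to a single bond. The reacting atoms form a ring of six atoms. Count around that ring and you pass through C7, C8, C4, N5, H2 and N2.

So what should all this cost? The forecaster reasoned that a hydrogen would cross between two centres at small cost. A methyl group should be harder because it would have to pass through a nearly planar arrangement bound loosely to C7 and C4. The forecaster argued that C8-C7 would be strong and unpolarised. It judged that the conjugation of the new imine would help somewhat. Shuttling an intact methyl group should still dominate the barrier.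

And the shape of the saddle point? C8 should sit roughly midway between its old and new partners. The forming bond to C4 should be slightly longer than the breaking bond to C7. Bond making and bond breaking should balance, and the hydrogen transfer should also stand roughly midway. The forecaster concluded that the transition state would be central. Pause here and make your own estimate for the height and for the shape.

Now lift the cover from the calculation. Before any energy, a word on the ground rules: the level is ωB97M-V/def2-TZVP//B3LYP-D3(BJ)/def2-SVP in the gas phase and the energies are given in electronic energy, unless something else is named; a barrier is counted from the separated molecules. Begin with what each partner pays: the 62.2 kcal/mol of electronic energy to distort partner A, the 27.2 kcal/mol of electronic energy to distort partner B and the electronic interaction energy of -28.5 kcal/mol between them add up to the barrier of 60.9 kcal/mol in electronic energy above the separated molecules at B3LYP-D3(BJ)/def2-SVP in the gas phase. Next comes a barrier of 69.2 kcal/mol in electronic energy above the separated molecules at ωB97M-V/def2-TZVP//B3LYP-D3(BJ)/def2-SVP in the gas phase. The blind forecast of 55.0 kcal/mol for the barrier in electronic energy above the separated molecules at ωB97M-V/def2-TZVP//B3LYP-D3(BJ)/def2-SVP in the gas phase was 14.2 kcal/mol too low.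

Turn now to C8. Here you meet a single imaginary frequency of 571i cm-1. Of the stretching of the four forming and breaking bonds in the imaginary mode, C8-C4 makes up 52%, and of the stretching of the four forming and breaking bonds in the imaginary mode, C8-C7 makes up 30%. Where does the new bond stand? The optimised structure has C8-C4 measuring 2.05 Å at the transition state, set against C8-C4 measuring 1.52 Å at the product end of the path. The blind forecast of 2.15 Å for C8-C4 at the transition state was 0.10 Å too long, which counts as a hit. What about the bond to C7? The calculation finds C8-C7 measuring 2.25 Å, set against C8-C7 measuring 1.54 Å at the reactant end of the path. The blind forecast of 2.10 Å for C8-C7 at the transition state was 0.15 Å too short, which counts as a hit. Still, the guess that the forming bond to C4 would be longer than the breaking bond to C7 does not hold: it is shorter.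

And the hydrogen, you ask? Its two bonds come to H2-N2 measuring 1.05 Å and N5-H2 measuring 1.80 Å.

Another ground rule now: the bond orders are of Wiberg's kind, in the IAO basis and the charges are IAO charges, at B3LYP-D3(BJ)/def2-SVP. How far has each bond come? C8-C4 stands at 42% of its change in bond order at the transition state, and C8-C7 stands at 62% of its change in bond order. N5-H2 stands at 13% of its change in bond order, and H2-N2 stands at 17% of its change in bond order. The hydrogen transfer is thus less far along than the forecaster's guess of roughly midway. The four forming and breaking bonds have made 34% of their change in bond order on average. The blind forecast that the transition state would be central does not hold: this is an early transition state.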